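`C[C@@H:9](O)[C:2](N)=[O:1]`

Let us start with what is drawn on the board. C2 is a carbonyl carbon: it is double-bonded to O1 and it carries an amino group. Its other neighbour is C9, and C9 has three groups of its own, a methyl group, a hydroxyl group and a hydrogen. So the molecule is an amide whose carbonyl carbon is attached to a carbinol carbon.

Now we write the change out in full: `C[C@@H:9](O)[C:2](N)=[O:1]>>C[C@@H:9](O)[O+:1]=[C-:2]N`.

Let us read the right-hand side against the left. C9 still has its methyl group, its hydroxyl group and its hydrogen, and C2 still has its amino group. What differs is where C9 is attached. The C9-C2 bond breaks and the C9-O1 bond forms, so C9 moves from carbon to oxygen within one molecule. On the right, O1 carries a formal plus charge and C2 a formal minus charge, with a double bond still drawn between them. Three atoms take part, C9, C2 and O1, and at the transition state these reacting atoms form a ring of three atoms.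

What would we say with only these drawings in hand? The forecaster reasoned that the step would trade a strong carbon-oxygen double bond for a much weaker carbon-oxygen single bond and a divalent carbon. The forecaster concluded that the reaction would be strongly uphill, and that the transition state should lie late, toward the product. The forecaster argued that breaking a carbon-carbon single bond next to the carbonyl would be intrinsically very costly, with the carbonyl pi bond going in the same event. It reasoned that the reverse shift would be nearly barrierless, so the forward barrier should sit close to the full reaction energy plus a small increment. It guessed a figure for the barrier from this reasoning. The forecaster pictured one bridged geometry for the migration, and it thought that the loss of one bond and the gain of the other would come in the same motion. The forecaster concluded that the path should run in a single concerted stage.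

Now we leave the drawings and take up the path itself, from the reactant end onward. First our conventions go on the board. Barriers are counted from the minimum at the reactant end of the path; unless something else is named they are given in electronic energy, in the gas phase, at B3LYP-D3(BJ)/def2-SVP. Throughout, charges are IAO charges and bond orders are Wiberg bond orders in the IAO basis.

We want two things from the path: where its top lies, and what the two bonds at C9 look like there. Where does the transition state come? The transition state comes at 42% of the stretch of the path in which the bonds change. And what do we see at C9 at that spot? At 42% of the stretch of the path in which the bonds change the electronic energy at B3LYP-D3(BJ)/def2-SVP in the gas phase is 94.8 kcal/mol above the minimum at the reactant end of the path, with C9-O1 at 2.00 Å (bond order 0.30), C9-C2 at 2.07 Å (0.35).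

How high is that spot? The climb to this saddle point comes out as a 94.8 kcal/mol barrier in electronic energy above the minimum at the reactant end of the path at B3LYP-D3(BJ)/def2-SVP in the gas phase. Beside it we set a 93.1 kcal/mol barrier in electronic energy above the minimum at the reactant end of the path at ωB97M-V/def2-TZVP//B3LYP-D3(BJ)/def2-SVP in the gas phase.

On the height of the climb, the blind forecast of 74.0 kcal/mol for the barrier in electronic energy above the minimum at the reactant end of the path at B3LYP-D3(BJ)/def2-SVP in the gas phase lies 20.8 kcal/mol under the calculated value. The position of the saddle point along the path: the blind forecast that the transition state would be late does not hold: judged by how far the bond changes have come, the transition state is central. The forecast that the path would run in one stage holds: the path runs in one stage. As for the sequence of the two bonds, the forecast that the two bonds would change together along the path is one that the numbers lean against: they put the breaking of C9-C2 ahead of the forming of C9-O1, though not by enough on every measure for a firm call.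

We stay with C9 and walk on to the far side of the saddle point. The same two contacts are what we watch there, along with the energy. At 77% of the stretch of the path in which the bonds change the electronic energy at B3LYP-D3(BJ)/def2-SVP in the gas phase is 76.4 kcal/mol above the minimum at the reactant end of the path, with C9-O1 at 1.76 Å (bond order 0.65), C9-C2 at 2.22 Å (0.06). At 77% of that stretch the path is not yet at its end: the energy there lies 33.2 kcal/mol above the minimum at the product end of the path. Last on the board is a reaction energy in electronic energy between the minima at the two ends of the path at B3LYP-D3(BJ)/def2-SVP in the gas phase that comes to 43.2 kcal/mol. At this level the reverse shift has a higher barrier, and the forward barrier lies further above the reaction energy, than the forecaster guessed.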